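Which bonds change in the step `C[N+:9](=[CH2:2])[N-:5]C(=O)C(F)(F)F.C/[CH:4]=[CH:6]\CC#N>>C[N:9]1[CH2:2][C@@H:4](C)[C@@H:6](CC#N)[N:5]1C(=O)C(F)(F)F`, and what does the calculation give for its barrier? As drawn, from left to right, this step is a 1,3-dipolar cycloaddition of an azomethine imine to an alkene. In the azomethine imine `[CH2:2]=[N+:9](C)[N-:5]C(=O)C(F)(F)F`, the methylene carbon C2 is double-bonded to N9, which carries a methyl group and the formal positive charge. N9 is also bonded to N5, which carries the formal negative charge and a trifluoroacetyl group, whose carbonyl carbon bears a trifluoromethyl group. The alkene `C/[CH:4]=[CH:6]\CC#N` has its double bond between C4 and C6. C4 carries a methyl group and one hydrogen; C6 carries one hydrogen and a cyanomethyl group, and as drawn these two carbon substituents stand on the same side of the double bond. Two bonds form. C2-C4 forms between the methylene end of the azomethine imine and the alkene carbon with the methyl group. N5-C6 forms between the acylated nitrogen and the alkene carbon with the cyanomethyl group. C2-N9 drops to a single bond, and C4-C6 drops to a single bond. The formal charges on N9 and N5 are gone in the product `C[C@@H:4]1[CH2:2][N:9](C)[N:5](C(=O)C(F)(F)F)[C@@H:6]1CC#N`, a saturated ring of five atoms in the sequence N9, C2, C4, C6, N5. C4 and C6 are stereocentres there, each drawn with a defined configuration. Barriers are heights above the separated molecules; every barrier here is an electronic energy at B3LYP-D3(BJ)/def2-SVP; the structures are the gas-phase ones throughout, and a solvent model is laid on them in single-point calculations. The transition state computed for this step is the endo one; the exo one lies lower in energy. The barrier of this step is 8.8 kcal/mol in a conductor-like polarizable continuum model of acetonitrile, 8.5 kcal/mol in the SMD (solvation model based on density) continuum model of acetonitrile: the change of model shifts the barrier by -0.3 kcal/mol. Among the steps counted for the class, 247 in all, the shifts centre on a median of -0.7 kcal/mol, with eight of ten inside -1.2 kcal/mol to -0.4 kcal/mol; this step belongs to those counted and lies above that span. Turning to a further step of this class, the barrier in the conductor-like model of acetonitrile less 0.7 kcal/mol serves as the estimate of the one in the SMD model of acetonitrile; the margin on that is 0.5 kcal/mol, the span's greatest distance from the median; such a margin leaves each model's own error aside; at 0.5 kcal/mol the margin is over half of the median's 0.7 kcal/mol: the rule says which way the barrier shifts rather than how far. For the step at hand, 8.8 kcal/mol less 0.7 kcal/mol gives 8.1 kcal/mol; the calculation in the SMD model of acetonitrile gives 8.5 kcal/mol; the gap, 0.4 kcal/mol, lies inside the margin; with nothing taken off the gap would be 0.3 kcal/mol: on this step the rule does worse than leaving the barrier as it is; the margin goes by the span's longer side, so a step past the end that lies nearer the median may still be inside it. On the same geometries the more reliable ωB97M-V/def2-TZVP puts this step's gas-phase barrier 8.4 kcal/mol higher than B3LYP-D3(BJ)/def2-SVP does.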